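In the step `O=c1oc2ccc(CCl)cc2cc1[C:6](Cc1ccccc1)=[O:1].[MnH:3]<-1<-2(<-[C-]#[O+])(<-[C-]#[O+])<-[P:7](CC[NH:4]2CC[P:5]1(C(C)C)C(C)C)(C(C)C)C(C)C>>[Mn+:3]<-1<-2(<-[C-]#[O+])(<-[C-]#[O+])<-[NH:4](CC[P:7]2(C(C)C)C(C)C)CC[P:5]1(C(C)C)C(C)C.O=c1oc2ccc(CCl)cc2cc1[C@H:6](Cc1ccccc1)[O-:1]`, as the drawing has it, C6-H3 forms, and Mn3-H3 breaks. The step is the shift of a hydride from a pincer complex of manganese to a carbonyl group, as far as the ion pair. In the starting complex Mn3 holds two carbon monoxide ligands and an amine pincer with two diisopropylphosphino arms. H3 occupies a further site on Mn3, and N4 of the pincer carries H4. The partner is a ketone, with O1 on C6, and C6 carries a benzyl group and a lactone ring. That lactone is fused to a benzene ring with a chloromethyl group. A neural network potential named OrbMol v2 produced both energies and geometries. Both partners enter the calculation as one system: the two molecules make up a single complex at the start. The complex was computed as a singlet throughout.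

The forecaster was given the structures, the type of step, the method and a remark on the start, and no number. The forecaster judged that the phosphine arms and the amine donated well against the strongly accepting carbonyl ligands, leaving H3 fairly hydridic, though not exceptionally so. It reasoned that C6 was an unusually good acceptor, on the mistaken premise that the electron-poor lactone ring and its conjugated carbonyl group could share the incoming negative charge; that charge ends on O1, beyond a saturated C6, so they can stabilise it only inductively. It gave the benzyl group modest bulk without a strong electronic penalty, and it expected the remote chloromethyl group to withdraw slightly. It reasoned that H4 would hold O1 by a hydrogen bond along the whole path, keeping the ketone in place and offsetting the severe cost of separating charge in the gas phase. It judged the barrier moderate, as the count began from a bound minimum and charge had to separate, while the activated ketone and the hydrogen bond lowered it. It expected a somewhat uphill step with a saddle point central to slightly late, and with C6-H3 still clearly longer than a finished bond.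

The calculation locates the moving hydrogen first. C6-H3 is 1.70 Å at the top of the barrier, and at the top of the barrier Mn3-H3 comes to 1.75 Å. For C6-H3 in the transition structure the forecast came to 1.55 Å, 0.15 Å too short, and the guess of 1.74 Å for Mn3-H3 at the transition state was 0.01 Å too short. The contact between the ketone and the amine comes next: O1···H4 measures 1.94 Å at the top of the barrier, and at the top of the barrier N4-H4 reads 1.03 Å. At the top of the barrier O1-C6 is 1.24 Å. The pincer stays attached to the metal: Mn3-P5 measures 2.29 Å at the top of the barrier, and Mn3-P7 stands at 2.30 Å at the top of the barrier. At the top of the barrier Mn3-N4 comes to 2.14 Å.

OrbMol v2 imitates ωB97M-V/def2-TZVPD; a small network trained at this level on similar steps corrected the electronic energies. Electronic energies hold no zero-point energy, while a hydrogen moves in this step. Barriers count from the starting form, in gas-phase electronic energy. The path begins with a climb of 9.8 kcal/mol to the saddle point. Just one starting arrangement and conformer of the partners was followed. For the barrier the guess was 12.0 kcal/mol, 2.2 kcal/mol too high. The end lies at 0.9 kcal/mol against the start, which counts as level. The step ends at an ion pair, in which O1 is held by H4 on N4. At the end H3 still bridges to Mn3, although the drawing gives no bond. No bond lengths are given for the start and the end, as too few were checked.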